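`CC(C)(C)[N:4]=[N+:5]=[N-:3].COC[CH:9]=[CH2:2]>>COC[C@H:9]1[N:3]=[N:5][N:4](C(C)(C)C)[CH2:2]1`

`COC[N:4]=[N+:5]=[N-:3].COC[CH:9]=[CH2:2]>>COC[N:4]1[N:5]=[N:3][C@H:9](COC)[CH2:2]1`

Each of the two reactions drawn here, read from left to right, is a 1,3-dipolar cycloaddition of an azide to an alkene.

The single change between the tert-butyl member and the methoxymethyl member is the group on N4. In the tert-butyl member, N4 carries a carbon with three methyl groups; in the methoxymethyl member, it carries a methylene carbon joined to the oxygen of a methoxy group. The rest of each azide is the same: N4 is bonded to N5 and N5 to N3, with a formal positive charge on N5 and a formal negative charge on N3. The alkene is also the same in both, methyl allyl ether: the terminal methylene carbon C2 is double-bonded to C9, and C9 bears a methoxymethyl group of its own. In both reactions two new bonds form, N4-C2 and N3-C9, and no bond breaks. C2-C9 drops to a single bond. N4-N5 drops to a single bond. The changed group sits directly on N4, one of the two azide atoms that gains a new bond. Each product is a neutral triazoline, a five-membered ring of N4, N5, N3, C9 and C2, with a double bond drawn between N5 and N3. The changed group stays on N4 and the alkene's methoxymethyl group on C9.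

Both media are asked on one set of geometries, optimised in the gas phase; for either member a barrier is the height above the separated molecules; a gap is called only where it is larger than 1.0 kcal/mol; the kind of energy and the level stay the same throughout: electronic energy, at B3LYP-D3(BJ)/def2-SVP.

For the tert-butyl member the barrier in the gas phase is 14.3 kcal/mol, for the methoxymethyl member it is 13.3 kcal/mol; at 1.0 kcal/mol apart the two are too close to call.

In a conductor-like polarizable continuum model of acetonitrile the calculation gives 15.4 kcal/mol for the tert-butyl member and 14.0 kcal/mol for the methoxymethyl member: the two lie 1.4 kcal/mol apart, and the methoxymethyl member has the lower barrier.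

Between the gas phase and the conductor-like model of acetonitrile the two barriers move by +1.1 kcal/mol (the tert-butyl member) and +0.7 kcal/mol (the methoxymethyl member); taken as the methoxymethyl member's barrier less the tert-butyl member's, the gap is -1.0 kcal/mol in the gas phase and -1.4 kcal/mol in the conductor-like model of acetonitrile, a move of 0.4 kcal/mol.

For the 490 pairs counted in this class, which 505 reactions make up, a single barrier moves by a median of 1.4 kcal/mol, the gap of a pair by a median of 0.5 kcal/mol, signs left aside; eight of ten gaps keep within 1.1 kcal/mol; where the gap is called in the gas phase, in 278 pairs, the order holds in the conductor-like model of acetonitrile in 228, turns in none and is too close to call in 50; the count holds this pair too.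

Turning to a further pair of the class, the gap in the gas phase carries over to the conductor-like model of acetonitrile as it is, within 1.1 kcal/mol in eight cases of ten; the barriers themselves move at least twice as far: 1.4 kcal/mol in the median against 0.5 kcal/mol; how true the continuum model is lies outside these numbers.

This pair's own move of the gap, 0.4 kcal/mol, lies within the 1.1 kcal/mol of eight in ten; in the gas phase the two are too close to call; in the conductor-like model of acetonitrile the methoxymethyl member has the lower barrier.

How often such an estimate holds was counted on some computed cases of the class; for further cases it may hold less often.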